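A: Start from `[H]/N=[CH:3]\[N:7](N)[C:2](O)=[C:8]=C`. N7 carries three things: an amino group, the formimidoyl carbon C3, and C2. C2 bears a hydroxyl group and is doubly bonded to C8, the central carbon of an allene that ends in a methylene group.

B: And the product, `[H]/N=C\C(=C)/C(O)=N/N`?

A: There C3 sits on C8. So C3-N7 breaks and C8-C3 forms: the imine carbon migrates from nitrogen to the allene carbon, across C2.

B: What happens to the atoms it passes over?

A: C2-N7 rises to a double bond, which leaves a hydrazone-type nitrogen still holding its amino group. C2-C8 drops to a single bond, while C8 keeps its terminal methylene. The hydroxyl group stays on C2.

B: Four reacting atoms, then: C3, N7, C2, C8. How are they arranged at the saddle point?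

A: They form a ring of four atoms there.

B: How high is the climb over that ring, and how does the number depend on the level chosen? Give me the convention before any energy.

A: For what comes next, the level is B3LYP-D3(BJ)/def2-SVP in the gas phase and the energies are given in electronic energy, unless something else is named; a barrier is counted from the minimum at the reactant end of the path. The geometry's own level gives a 38.7 kcal/mol barrier in electronic energy above the minimum at the reactant end of the path at B3LYP-D3(BJ)/def2-SVP in the gas phase.

B: Now the other levels, as single points on those structures. What comes out once the dispersion term is left off?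

A: The calculation gives a 39.1 kcal/mol barrier in electronic energy above the minimum at the reactant end of the path at B3LYP/def2-SVP//B3LYP-D3(BJ)/def2-SVP in the gas phase.

B: Next level?

A: The calculation gives a 41.1 kcal/mol barrier in electronic energy above the minimum at the reactant end of the path at M06-2X/def2-TZVP//B3LYP-D3(BJ)/def2-SVP in the gas phase.

B: And the remaining one?

A: There the calculation gives a 40.1 kcal/mol barrier in electronic energy above the minimum at the reactant end of the path at ωB97M-V/def2-TZVP//B3LYP-D3(BJ)/def2-SVP in the gas phase.

B: What about the energy between the two ends of the path?

A: At the geometry's own level the calculation gives a -26.9 kcal/mol reaction energy in electronic energy between the minima at the two ends of the path at B3LYP-D3(BJ)/def2-SVP in the gas phase. Next comes a -26.4 kcal/mol reaction energy in electronic energy between the minima at the two ends of the path at B3LYP/def2-SVP//B3LYP-D3(BJ)/def2-SVP in the gas phase. Then the calculation gives a -25.8 kcal/mol reaction energy in electronic energy between the minima at the two ends of the path at M06-2X/def2-TZVP//B3LYP-D3(BJ)/def2-SVP in the gas phase, and finally a -26.4 kcal/mol reaction energy in electronic energy between the minima at the two ends of the path at ωB97M-V/def2-TZVP//B3LYP-D3(BJ)/def2-SVP in the gas phase.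

B: Back to the barrier. Which way does each level move it against the starting level, in the same order?

A: Going from B3LYP-D3(BJ)/def2-SVP to B3LYP/def2-SVP//B3LYP-D3(BJ)/def2-SVP, in electronic energy in the gas phase, moves the barrier, counted from the minimum at the reactant end of the path, by 0.4 kcal/mol, which counts as about the same.

B: Then?

A: Going from B3LYP-D3(BJ)/def2-SVP to M06-2X/def2-TZVP//B3LYP-D3(BJ)/def2-SVP, in electronic energy in the gas phase, raises the barrier, counted from the minimum at the reactant end of the path, by 2.4 kcal/mol.

B: And the remaining one?

A: Going from B3LYP-D3(BJ)/def2-SVP to ωB97M-V/def2-TZVP//B3LYP-D3(BJ)/def2-SVP, in electronic energy in the gas phase, raises the barrier, counted from the minimum at the reactant end of the path, by 1.3 kcal/mol.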